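`O=[c:4]1[o:7][c:3](-c2ccc(C3CC3)cc2)[n:1][s:8]1`

Nothing has to be made between atoms that start apart; two bonds have to be broken, C3-O7 and S8-C4. The step as drawn is `O=[c:4]1[o:7][c:3](-c2ccc(C3CC3)cc2)[n:1][s:8]1>>O=[C:4]=[O:7].c1cc([C:3]#[N+:1][S-:8])ccc1C1CC1`. The step drawn here, read from left to right, is a loss of carbon dioxide from a 1,3,4-oxathiazol-2-one to a nitrile sulfide.

The reactant, `O=[c:4]1[o:7][c:3](-c2ccc(C3CC3)cc2)[n:1][s:8]1`, is a five-membered ring of C3, N1, S8, C4 and O7. S8 stands between N1 and C4, and O7 stands between C3 and C4. C3 and C4 are the two carbons of the ring, and each gives up one ring neighbour: C3 parts from O7, and C4 parts from S8. N1 keeps both its neighbours, C3 and S8, and O7 stays on C4.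

The substituents tell which atoms leave with which. C4 carries the exocyclic oxygen, and with O7 it makes up the carbon dioxide, `O=[C:4]=[O:7]`. C3 carries a benzene ring with a cyclopropyl group in the para position, and it keeps that ring. The chain of C3, N1 and S8 remains on the aryl group as `[S-:8][N+:1]#[C:3]c1ccc(C2CC2)cc1`, with a formal positive charge on N1 and a formal negative charge on S8. On the product side, C3-N1 is drawn as a triple bond and C4-O7 as a double bond.

The path itself comes next. What follows is electronic energy at B3LYP-D3(BJ)/def2-SVP in the gas phase wherever nothing else is named, with each barrier counted from the minimum at the reactant end of the path. Charges are IAO charges and bond orders are Wiberg bond orders in the IAO basis.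

Do the two ring bonds break together, or one after the other? Along the path C3-O7 changes before S8-C4. Along the path the bonds change in one stage.

The atoms to look at on the way up are C3 and O7, and S8 and C4. The calculation finds that at 26% of the stretch of the path in which the bonds change the electronic energy at B3LYP-D3(BJ)/def2-SVP in the gas phase is 26.1 kcal/mol above the minimum at the reactant end of the path, with C3-O7 at 1.79 Å (bond order 0.60), S8-C4 at 2.00 Å (0.77).

Where does the transition state lie? The transition state comes at 48% of the stretch of the path in which the bonds change. For this saddle point, the calculation puts the climb at a 33.4 kcal/mol barrier in electronic energy above the minimum at the reactant end of the path at B3LYP-D3(BJ)/def2-SVP in the gas phase, beside a 40.8 kcal/mol barrier in electronic energy above the minimum at the reactant end of the path at ωB97M-V/def2-TZVP//B3LYP-D3(BJ)/def2-SVP in the gas phase.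

How far have the two breaking bonds come at the saddle point? The two breaking bonds have made 62% of their change in bond order at the transition state, on average: by that measure (under 40% early, over 60% late) it is late; where it lies on the way, in per cent of the stretch, is another measure.

Beyond the saddle point, the same two pairs of atoms remain the ones to look at, C3 with O7 and S8 with C4. Further on, at 73% of the stretch of the path in which the bonds change the electronic energy at B3LYP-D3(BJ)/def2-SVP in the gas phase is 27.6 kcal/mol above the minimum at the reactant end of the path, with C3-O7 at 2.31 Å (bond order 0.07), S8-C4 at 2.44 Å (0.27).

The point at 73% of that stretch is not the path's end: its energy stands 19.2 kcal/mol above the minimum at the product end of the path. The calculation gives a reaction energy of 8.4 kcal/mol in electronic energy between the minima at the two ends of the path at B3LYP-D3(BJ)/def2-SVP in the gas phase.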